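The drawn reaction is `c1n(c(cc1)C(=O)/C=C/c1ccc(c(OC)c1)OC[C:8]#[CH:7])C.C1CCCCC1[N:2]=[N+:3]=[N-:5]>>C1CCCCC1[n:2]1[cH:7][c:8]([n:5][n:3]1)COc1c(cc(cc1)/C=C/C(=O)c1cccn1C)OC`. The drawing shows a cycloaddition of an azide to a terminal alkyne that gives the 1,4-triazole. In the substrate an ether oxygen is bonded to a methylene group, and that methylene carbon bears C8, the internal alkyne carbon. C7 is the terminal alkyne carbon and bears one hydrogen. In the cyclohexyl azide a ring carbon is bonded to N2, N3 is the central nitrogen with the positive formal charge, and N5 is the terminal nitrogen with the negative one. Between the two sides C7-N2 and C8-N5 form, and C7, C8, N2, N3 and N5 make up the triazole ring of the product. The rest of the substrate, an aryl ring with a methoxy group, an enone and a pyrrole ring, appears unchanged on both sides.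

The forecaster had the drawings, the changing bonds, the method and what was asked, and no number. The forecaster judged the alkyne to be essentially unactivated. It reasoned that the ether oxygen one carbon away would exert only a mild inductive pull. It thought the enone and pyrrole portions too remote to influence the reacting carbons. It expected a cost because both partners would have to bend strongly from their linear geometries before bonding repaid it. It reasoned that contacts between the cyclohexyl azide and the large aromatic substrate would be partly lost at the transition state, which would add to the barrier. The forecaster argued that the terminal C7 could approach N2 closely even with the cyclohexyl group on N2. It reasoned that C8 should stay a little further off because C8 carried the substituent. It expected C7-N2 to be a little shorter than C8-N5 at the saddle point.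

Both energies and geometries were computed with a neural network potential, OrbMol v2. The potential mimics ωB97M-V/def2-TZVPD. A small network taught on similar steps at the potential's target DFT level corrected both geometries and energies. Barriers count from the two partners' complex, in gas-phase electronic energy. The step comes with a reaction energy of -71.5 kcal/mol from start to end of the path. For the climb to the transition state, the calculation returns a barrier that comes to 27.1 kcal/mol. The blind guess of 23.0 kcal/mol for the barrier lies 4.1 kcal/mol under the calculated value. A single arrangement and conformer of the partners was followed, and a lower one is not ruled out.

GFN2-xTB gave the Wiberg bond orders and the charges. The two new bonds appear with a bond order of 0.30 for C7-N2 in the transition structure and a bond order of 0.27 for C8-N5. Within the alkyne unit the computed structure has a bond order of 2.56 for C7-C8. Within the azide unit it has a bond order of 1.46 for N2-N3 and a bond order of 2.10 for N3-N5.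

For scale, the product has C7-N2 at 1.35 Å at the product end of the path and C8-N5 measuring 1.35 Å at the end of the path. The optimised saddle point has C7-N2 measuring 2.08 Å. The guess of 2.11 Å for C7-N2 is 0.03 Å longer than the calculated value. The other new bond appears as C8-N5 measuring 2.18 Å in the transition structure. The guess of 2.20 Å for C8-N5 is 0.02 Å longer than the calculated value.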